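Seeing `C(c1ccc(COc2cccc(c2[CH:4]=[O:5])O)cc1)(O)=O.O=C([OH:2])[C@@H]1CCC[N:3]1[C:8]1CCCC[CH:6]=1>>[C@H:4]([OH:5])(c1c(O)cccc1OCc1ccc(cc1)C(O)=O)[C@@H:6]1CCCC/[C:8]1=[N+:3]1/CCC[C@H]1C(=O)[O-:2]`, the forecaster thought of a cyclic arrangement with the acid held close to the carbonyl oxygen. The step is an addition of a proline enamine to an aldehyde.

As drawn, C4 and O5 are the aldehyde carbon and oxygen of the substrate. In the cyclohexanone proline enamine, C6 is double-bonded to C8, and C8 bears N3, while O2 and H2 belong to the carboxylic acid. C4-C6 forms, H2-O2 breaks and O5-H2 forms. C8-C6 drops to a single bond, N3-C8 turns into a double bond and O5-C4 drops to a single bond. The product carries a formal plus charge on N3 and a formal minus charge on O2.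

The forecaster reasoned that the cyclic arrangement should make the step feasible in the gas phase, on the mistaken premise that a concerted proton shift would neutralise the charge separation, when it only moves the developing negative charge from O5 to O2. The forecaster assumed a contact between the ortho hydroxyl group and O5 that would activate the carbonyl and also stabilise the reactants. It reasoned that donation from both oxygens on the ring should lower the electrophilicity of the aldehyde. The two ortho groups should add some cost as C4 pyramidalises. The forecaster concluded that the barrier should stand slightly above that of a simple benzaldehyde, but that the strong enamine donor and the acid should hold it down.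

The forecaster reasoned that the charged product would be poorly stabilised in the gas phase, so the transition state should come fairly late. C4-C6 should be clearly shorter than a loose contact and should remain short of a full bond. The forecaster expected H2-O2 to be stretched beyond a normal hydroxyl length, with H2 shared between O2 and O5, because alkoxide charge should build strongly as the new carbon-carbon bond forms.

The source of both energies and geometries is a neural network potential named OrbMol v2. The zero is the partners' complex, in gas-phase electronic energy.

The step carries a reaction energy of -6.6 kcal/mol, between the two end minima. Its height comes out as a barrier of 7.7 kcal/mol. The blind forecast of 12.0 kcal/mol for the barrier proved 4.3 kcal/mol too high. One arrangement and conformer of the partners was followed, and a lower one is not ruled out.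

Now the carbon-carbon bond. The product has C4-C6 measuring 1.57 Å at the path's end, and the optimised saddle point has C4-C6 measuring 1.98 Å at the saddle point. The forecast of 2.00 Å for C4-C6 ended up 0.02 Å too long.

GFN2-xTB provided the bond orders, of Wiberg's kind. On the carbon side, the saddle point shows a bond order of 0.42 for C4-C6 at the saddle point, a bond order of 1.33 for C8-C6 and a bond order of 1.37 for N3-C8. The carbonyl there shows a bond order of 1.41 for O5-C4. Around the proton, the same structure shows a bond order of 0.64 for H2-O2 and a bond order of 0.19 for O5-H2.

The lengths of the proton's two bonds come next. The reactant has H2-O2 of length 0.99 Å at the reactant end of the path, and the product has O5-H2 measuring 1.00 Å in the path's last minimum. The saddle point has O5-H2 at 1.44 Å at the transition state and H2-O2 at 1.05 Å at the saddle. The guess of 1.15 Å for H2-O2 proved 0.10 Å too long. The potential was trained to match ωB97M-V with def2-TZVPD. The energy of the saddle point was lowered by three tenths of a kcal/mol, a correction fitted to DFT on related steps. Zero-point energy is missing from the electronic energies, and a hydrogen moves in this step.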